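Student: How high is the barrier for losing carbon monoxide here, when each source seems to quote a different number?

Tutor: Start with what the drawing shows, `COC(=O)O[C:9]1=[CH:6][C@H:3]2CC[C@@H:4]1[C:7]2=[O:5]`. The carbonate group, with its methyl end, is attached through oxygen to C9, and C9 is doubly bonded to C6. C9 is joined to C4 and C6 to C3, and two methylene groups link C3 to C4, which closes a six-membered ring. The ketone carbon C7 bridges C3 and C4.

The whole step is `COC(=O)O[C:9]1=[CH:6][C@H:3]2CC[C@@H:4]1[C:7]2=[O:5]>>COC(=O)O[C:9]1=[CH:4]CC[CH:3]=[CH:6]1.[C-:7]#[O+:5]`. C3-C7 and C4-C7 break, and C7 departs with O5. C3-C6 rises to a double bond, as does C9-C4, while C6-C9 drops to a single bond. C7-O5 rises to the triple bond of `[C-]#[O+]`, and the ring remains as the diene `COC(=O)OC1=CCCC=C1`.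

From these structures alone, a forecaster weighed gains against costs. The forecaster reasoned that the compressed angles at C7 would relax once the bridge left. It thought the new conjugated diene should add further stabilization. It judged that losing two carbon-carbon sigma bonds would hold the net gain back. It concluded that the reaction should run downhill. It expected loss of the bridge to be easier than from a saturated analogue and harder than with two flanking alkenes. It argued that the carbonate-bearing alkene should ease the climb by delocalizing the developing diene character.

Now we need a common footing. Unless something else is named, an energy here is an electronic energy at ωB97M-V/def2-TZVP on geometries from B3LYP-D3(BJ)/def2-SVP in the gas phase, and a barrier is counted from the reactant at its lowest located minimum.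

For the saddle point of this step, the calculation gives a barrier in electronic energy above the reactant at its lowest located minimum at ωB97M-V/def2-TZVP//B3LYP-D3(BJ)/def2-SVP in the gas phase that comes to 37.2 kcal/mol. On the height of the climb, the blind forecast of 28.0 kcal/mol for the barrier in electronic energy above the reactant at its lowest located minimum at ωB97M-V/def2-TZVP//B3LYP-D3(BJ)/def2-SVP in the gas phase lies 9.2 kcal/mol under the calculated value. Setting the product molecules against the reactant, we arrive at a reaction energy in electronic energy between the separate, relaxed molecules of the two sides at ωB97M-V/def2-TZVP//B3LYP-D3(BJ)/def2-SVP in the gas phase that comes to 7.8 kcal/mol. The blind forecast of -17.0 kcal/mol for the reaction energy in electronic energy between the separate, relaxed molecules of the two sides at ωB97M-V/def2-TZVP//B3LYP-D3(BJ)/def2-SVP in the gas phase lies 24.8 kcal/mol under the calculated value.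

So that is the bare electronic barrier, and your different numbers begin from it. Zero-point energy is the vibrational energy that every molecule retains even in its lowest quantum state. Including that term, the step has a barrier in electronic energy with zero-point energy above the reactant at its lowest located minimum at ωB97M-V/def2-TZVP//B3LYP-D3(BJ)/def2-SVP in the gas phase that comes to 34.7 kcal/mol. Enthalpy is the next kind, with a barrier in enthalpy above the reactant at its lowest located minimum at ωB97M-V/def2-TZVP//B3LYP-D3(BJ)/def2-SVP in the gas phase that comes to 35.1 kcal/mol. Free energy then comes in as a barrier in free energy (harmonic, 1 atm) above the reactant at its lowest located minimum at ωB97M-V/def2-TZVP//B3LYP-D3(BJ)/def2-SVP in the gas phase that comes to 33.9 kcal/mol. Changing how the low modes are handled brings us to a barrier in free energy (low modes after Grimme, 1 atm) above the reactant at its lowest located minimum at ωB97M-V/def2-TZVP//B3LYP-D3(BJ)/def2-SVP in the gas phase that comes to 34.1 kcal/mol. The standard state is the final choice, and it gives a barrier in free energy (harmonic, 1 M) above the reactant at its lowest located minimum at ωB97M-V/def2-TZVP//B3LYP-D3(BJ)/def2-SVP in the gas phase that comes to 33.9 kcal/mol and a barrier in free energy (low modes after Grimme, 1 M) above the reactant at its lowest located minimum at ωB97M-V/def2-TZVP//B3LYP-D3(BJ)/def2-SVP in the gas phase that comes to 34.1 kcal/mol.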